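`C[N+:1](C)([O-:7])[CH2:4][C:6]#[C:8]c1cccc(F)c1`

Let us begin with what sits around the reacting atoms in the drawing. N1 carries two methyl groups, the oxygen O7 and the methylene carbon C4; N1 bears a formal positive charge and O7 a formal negative one. C4 is bonded to C6, a triple bond joins C6 to C8, and C8 carries the fluorophenyl ring. Here is the whole change as drawn: `C[N+:1](C)([O-:7])[CH2:4][C:6]#[C:8]c1cccc(F)c1>>C[N:1](C)[O:7][C:8](c1cccc(F)c1)=[C:6]=[CH2:4]`.

As drawn, from left to right, this step is a [2,3] shift of propargylamine N-oxides to O-allenyl hydroxylamines.

Reading across the arrow, C8-O7 forms and C4-N1 breaks. O7 stays on N1, and C8 now carries both O7 and the ring. C6-C4 rises to a double bond, and the three carbons C8, C6 and C4 end up as an allene. That leaves plenty for us to ask. How long are the two reacting bonds at the saddle point? Does one of them run ahead of the other? What happens to the charge on O7 as it reaches for C8? And how high is the climb?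

We take our end points from the two minima: the reactant has a C4-N1 distance of 1.54 Å at the reactant end of the path, and the product has a C8-O7 distance of 1.38 Å at the product end of the path. Between them, the optimised saddle point has 2.17 Å for C8-O7 and 2.01 Å for C4-N1 at the transition state.

Distances alone leave the comparison of the two bonds open, so we turn to bonding. By bond order is meant the Wiberg bond order in the IAO basis, by charge the IAO charge, at B3LYP-D3(BJ)/def2-SVP. C8-O7 has covered 25% of the way to its product bond order at the transition state, and C4-N1 has covered 49% of the way to its product bond order. Putting the two side by side, at the transition state, C8-O7 is less advanced than C4-N1. On average the two forming and breaking bonds stand at 37% of their change in bond order at the transition state, and the transition state is early.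

What about the carbon chain at this point? The same structure has a bond order of 1.36 for C6-C4 at the transition state and a bond order of 2.37 for C8-C6.

Now the charges on the two atoms that are joining. O7 carries a charge of -0.70 e on O7 at the reactant end of the path, then a charge of -0.49 e on O7 at the transition state. C8 carries a charge of -0.03 e on C8 at the reactant end of the path, then a charge of 0.05 e on C8 at the transition state.

That brings us to the energy. Here the level is PBE0-D3(BJ)/def2-TZVP//B3LYP-D3(BJ)/def2-SVP in the gas phase, energies are told in electronic energy and a barrier is measured from the minimum at the reactant end of the path, save where something else is named. The calculation gives this step a barrier that comes to 15.8 kcal/mol above the minimum at the reactant end of the path, in electronic energy at PBE0-D3(BJ)/def2-TZVP//B3LYP-D3(BJ)/def2-SVP in the gas phase.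

Where does the step end? Between the two minima we have a -16.2 kcal/mol reaction energy between the minima at the two ends of the path, in electronic energy at PBE0-D3(BJ)/def2-TZVP//B3LYP-D3(BJ)/def2-SVP in the gas phase.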